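In `[CH2:6]=[C:9](C)N` the carbon C9 bears a methyl group and an amino group and is doubly bonded to the methylene end C6. In `[CH3:1][CH:7]=[C:3]=N` the carbon C3 stands between an imine nitrogen and C7, with a double bond drawn to each. C7 carries the methyl carbon C1, and H1 is one of the hydrogens on C1. The product is `[H]/N=C(/C=C)C(C)(C)N`.

Which bonds must change? C9-C3 forms and joins the two molecules. C1-H1 breaks, and C6-H1 forms, so the hydrogen passes from one partner to the other. C7-C1 rises to a double bond, while C3-C7 drops to a single bond and C9-C6 drops to a single bond. The six atoms H1, C1, C7, C3, C9 and C6 make up the ring of the transition state.

What would one expect from the structures alone? The forecaster reasoned that C3 is open to attack by a carbon nucleophile, and it reasoned that the amino group on C9 enriches the neighbouring double bond. The carbon-carbon bond should therefore begin to form ahead of the hydrogen shift. The forecaster thought that H1 would migrate only once that bond is largely made. It pictured a single transition state, but it expected a path with two recognisable stages. The transition state was expected to lie midway, since the forecaster pictured the carbon-carbon bond partly built there with the hydrogen still on C1. The forecaster argued that the polar pairing of the two partners should bring the barrier down, while it thought that cleaving a methyl hydrogen and building a carbon with four substituents at C9 should still cost something.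

How are the bonds and energies counted? In what comes next, bond orders are Wiberg bond orders in the IAO basis and charges are IAO charges. For the energies, the level is B3LYP-D3(BJ)/def2-SVP in the gas phase and the energies are given in electronic energy, unless something else is named; a barrier is counted from the complex of the two partners.

Where does the top of the path lie? The calculation finds that the transition state comes at 32% of the stretch of the path in which the bonds change. On its position: the blind forecast that the transition state would be central holds: judged by how far the bond changes have come, the transition state is central.

Where is the hydrogen once the top has been passed, and how close have C9 and C3 come? The calculation shows that 49% into the stretch of the path in which the bonds change, the electronic energy at B3LYP-D3(BJ)/def2-SVP in the gas phase stands at 33.6 kcal/mol above the complex of the two partners; C6-H1 is 1.12 Å long (bond order 0.82), C9-C3 is 2.33 Å long (0.40), C1-H1 is 1.80 Å long (0.12).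

What is the sequence of the bond changes? According to the calculation, C1-H1 is half changed at 28% of the stretch of the path in which the bonds change, and C9-C3 is half changed at 56% of that stretch. On the sequence: the blind forecast that C9-C3 would change before C1-H1 along the path does not hold: along the path C9-C3 lags behind C1-H1. For the other bond to the hydrogen, along the path C9-C3 lags behind C6-H1.

Does the path divide into separate parts? On its shape: the blind forecast that the path would run in two stages does not hold: the path runs in one stage.

What remains to look at is the carbon-carbon bond at the product end of the stretch. There 100% into the stretch of the path in which the bonds change, the electronic energy at B3LYP-D3(BJ)/def2-SVP in the gas phase stands at 1.1 kcal/mol above the complex of the two partners; C6-H1 is 1.10 Å long (bond order 0.94), C9-C3 is 1.73 Å long (0.83), C1-H1 is 2.16 Å long (0.02).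

How high is the climb? The calculation gives a barrier of 38.9 kcal/mol in electronic energy above the complex of the two partners at B3LYP-D3(BJ)/def2-SVP in the gas phase. With the second functional on the same geometries it gives a barrier of 48.1 kcal/mol in electronic energy above the complex of the two partners at ωB97M-V/def2-TZVP//B3LYP-D3(BJ)/def2-SVP in the gas phase. On the height: the blind forecast of 22.0 kcal/mol for the barrier in electronic energy above the complex of the two partners at B3LYP-D3(BJ)/def2-SVP in the gas phase came out 16.9 kcal/mol too low.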